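`C/[C:8](=[CH:9]/[CH:1]=[N:4]/C(F)F)[O:3][SiH:6](C)C>>C[C:8](/[CH:9]=[CH:1]\[N:4](C(F)F)[SiH:6](C)C)=[O:3]`

`CC/[N:4]=[CH:1]/[CH:9]=[C:8](/C)[O:3][SiH:6](C)C>>CC[N:4](/[CH:1]=[CH:9]\[C:8](C)=[O:3])[SiH:6](C)C`

As drawn, from left to right, either reaction is a 1,5-shift of a silyl group from oxygen to nitrogen.

Both reactions run along the same chain of atoms: O3, C8, C9, C1 and N4 in a row. C8 carries a methyl group and O3, and it is double-bonded to C9. O3 carries the silyl group, a silicon atom Si6 with two methyl groups and one hydrogen. That end of the molecule is a silyl enol ether. C9 is joined by a single bond to C1, and C1 is double-bonded to N4, so the other end is an imine. In the difluoromethyl member and the ethyl member alike, the N4-Si6 bond forms and the O3-Si6 bond breaks. The silyl group moves from one end of the chain to the other. The bonds of the chain change with it: C8-O3 rises to a double bond, C1-C9 rises to a double bond, N4-C1 drops to a single bond, and C9-C8 drops to a single bond. The one group that differs is the group on N4: difluoromethyl in the difluoromethyl member, ethyl in the ethyl member. It sits directly on N4, an atom that gains a bond. Each product is a methyl ketone at C8 whose C1 end bears N4, and N4 now holds the silyl group and the varied group.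

All barriers here are electronic energies from one level, B3LYP-D3(BJ)/def2-SVP; two barriers that lie 1.0 kcal/mol or less apart count as too close to call; both members' barriers are counted from the reactant at its lowest located minimum; the energies in both media rest on the geometries optimised in the gas phase.

The barriers in the gas phase are 4.4 kcal/mol for the difluoromethyl member and 2.4 kcal/mol for the ethyl member; the ethyl member's is the lower by 2.0 kcal/mol.

In a conductor-like polarizable continuum model of acetonitrile one finds a barrier of 4.5 kcal/mol for the difluoromethyl member and of 0.9 kcal/mol for the ethyl member: the ethyl member has the lower barrier, by 3.6 kcal/mol.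

The change from the gas phase to the conductor-like model of acetonitrile moves the difluoromethyl member's barrier by +0.1 kcal/mol and the ethyl member's by -1.5 kcal/mol; the ethyl member's barrier less the difluoromethyl member's makes a gap of -2.0 kcal/mol before the change and of -3.6 kcal/mol after, a move of 1.6 kcal/mol.

With 64 pairs of 57 reactions of this class counted, barriers move by 1.1 kcal/mol in the median, gaps by 1.6 kcal/mol, each taken without its sign; in eight of ten pairs the gap moves by 2.4 kcal/mol at most; of the 38 pairs with a called gap in the gas phase the order is the same in the conductor-like model of acetonitrile for 30, the other way round for none and too close to call for 8; this pair is among those counted.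

Should a further pair of this class come up, the gap in the gas phase carries over to the conductor-like model of acetonitrile as it is, within 2.4 kcal/mol in eight cases of ten; a barrier's own median move, 1.1 kcal/mol, does not exceed a gap's 1.6 kcal/mol; these numbers leave aside how near the continuum model comes to the truth.

Here the gap moves by 1.6 kcal/mol, which is within the allowance of 2.4 kcal/mol; the pair's order holds: the ethyl member has the lower barrier in the gas phase and in the conductor-like model of acetonitrile.

How often such an estimate holds was counted on some computed cases of the class; for further cases it may hold less often.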